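The reactant `Clc1cccc(/[CH:7]=[CH:6]\[O:5][CH2:3][CH:2]=[CH2:1])c1` is an allyl vinyl ether. O5 links the allyl methylene C3 to the vinyl carbon C6, and C6 is doubly bonded to C7, which carries the ring with the chlorine atom at its meta position. On the allyl side, C3 is joined to C2, and C2 is doubly bonded to the terminal methylene C1. In the product `Clc1cccc([C@H:7]([CH2:1][CH:2]=[CH2:3])[CH:6]=[O:5])c1`, C7 has become a stereocentre bearing the aryl ring, the aldehyde carbon C6 and the methylene C1. The drawn structures therefore demand that C7-C1 forms and that O5-C3 breaks. Alongside these, C6-O5 rises to a double bond and C3-C2 rises to a double bond, whereas C7-C6 drops to a single bond and C2-C1 drops to a single bond. At the transition state the reacting atoms form a ring of six atoms in a chair shape.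

From the structures alone, the forecaster reasoned that a cyclic shift of this kind leaves no room for an intermediate, so the path should run in one stage through one transition state. The forecaster argued that the aryl ring on C7 could delocalise the radical or charge character building there, and that this would pull the barrier below that of the unsubstituted parent ether. The same delocalisation was expected to let the carbon-oxygen cleavage run ahead of the carbon-carbon closure. Against this lowering, the forecaster thought that the Z geometry would place the aryl group unfavourably in the chair. The forecaster reasoned that the conjugation between the aryl ring and the enol ether would be given up, so the barrier should stay well above a trivial one. The saddle point itself was expected to be central between reactant and product.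

Two conventions come before any number: bond orders are Wiberg bond orders in the IAO basis, and what follows is electronic energy at B3LYP-D3(BJ)/def2-SVP in the gas phase wherever nothing else is named, with each barrier counted from the minimum at the reactant end of the path. The path is then followed from the reactant end, with attention on the two sigma bonds that exchange roles. On the way up, the quantities to inspect are the two distances across the ring and the bond orders that go with them: 25% into the stretch of the path in which the bonds change, the electronic energy at B3LYP-D3(BJ)/def2-SVP in the gas phase stands at 23.0 kcal/mol above the minimum at the reactant end of the path; C7-C1 is 2.60 Å long (bond order 0.13), O5-C3 is 1.82 Å long (0.57). The next question is where the summit stands. In the calculation, the transition state comes at 39% of the stretch of the path in which the bonds change, and the climb to it amounts to a barrier of 25.2 kcal/mol in electronic energy above the minimum at the reactant end of the path at B3LYP-D3(BJ)/def2-SVP in the gas phase. A single-point energy on the same geometry yields a barrier of 31.3 kcal/mol in electronic energy above the minimum at the reactant end of the path at ωB97M-V/def2-TZVP//B3LYP-D3(BJ)/def2-SVP in the gas phase. On the height of the summit, the blind forecast of 26.0 kcal/mol for the barrier in electronic energy above the minimum at the reactant end of the path at B3LYP-D3(BJ)/def2-SVP in the gas phase lies 0.8 kcal/mol over the calculated value and counts as a hit. Beyond the summit the same pair of bonds is inspected again at the midpoint of the stretch: 50% into the stretch of the path in which the bonds change, the electronic energy at B3LYP-D3(BJ)/def2-SVP in the gas phase stands at 24.1 kcal/mol above the minimum at the reactant end of the path; C7-C1 is 2.35 Å long (bond order 0.36), O5-C3 is 2.13 Å long (0.25). How the two sigma bonds are ordered is answered by where each passes its own midpoint: O5-C3 reaches half of its change at 32% of the stretch of the path in which the bonds change, while C7-C1 reaches half of its change at 60% of that stretch. As for the sequence, the blind forecast that O5-C3 would change before C7-C1 along the path holds: along the path C7-C1 lags behind O5-C3. The forecast that the transition state would be central holds: judged by how far the bond changes have come, the transition state is central. Regarding the overall form of the profile, the forecast that the path would run in one stage holds: the path runs in one stage.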